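What happens when these two molecules meet in `CC(=O)[CH:1]=[N+:7]=[N-:3].c1coc(C[C:2]#[CH:6])n1>>CC(=O)[C@@H:1]1[N:7]=[N:3][C:2](Cc2ncco2)=[CH:6]1`, how high is the barrier, and what does the transition state look like?

The forecaster's first thought on seeing these structures was that the carbon end of the dipole should be the more nucleophilic end, and that it should head for the accessible terminal alkyne carbon. Hold on to that thought while we read the drawing.

The step drawn here, read from left to right, is a 1,3-dipolar cycloaddition of a diazo compound to an alkyne.

Partner A is `CC(=O)[CH:1]=[N+:7]=[N-:3]`, which bears C1, N3 and N7, and partner B is `[CH:6]#[C:2]Cc1ncco1`, which bears C2 and C6.

In partner A, C1 carries the acetyl group and one hydrogen, and it is bonded to N7, which is bonded in turn to the end nitrogen N3. In partner B, C6 is the terminal carbon of the triple bond, and C2 carries a methylene group linked to an oxazole ring. Two bonds form, C1-C6 and N3-C2, and a five-membered ring closes. C1-N7 drops to a single bond. In the drawn product, C2 and C6 are joined by a double bond, as are N7 and N3, and C1 is a ring carbon that still carries the acetyl group.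

Now the height of the barrier, as seen from the structures alone. The forecaster reasoned that the acetyl group pulls electron density out of the dipole. It thought this should lower the reactivity of the dipole toward a plain alkyne. The side chain on the alkyne would be a spectator, with the oxazole ring neither activating the triple bond nor getting much in the way. The forecaster expected a barrier noticeably higher than that of the parent diazo compound with a simple alkyne.

The lengths came from the same first thought. The forecaster argued that the softer carbon end and the accessible alkyne terminus should pull C1 and C6 closer at the transition state than N3 and C2. It expected an asynchronous geometry, with the C1-C6 distance clearly the shorter of the two. For the position along the path, the forecaster judged that the step should be strongly exothermic, and it concluded that the transition state should lie early.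

Now the calculation. Start with the orbitals of the two partners: the gap from the HOMO of partner A to the LUMO of partner B at B3LYP-D3(BJ)/def2-SVP, 6.6 eV, is larger than the gap from the HOMO of partner B to the LUMO of partner A at B3LYP-D3(BJ)/def2-SVP, 4.7 eV. The saddle point has a single imaginary frequency of 497i cm-1, and the path has a single stage. The reacting atoms form a ring of five atoms there, and the acetyl carbonyl group is s-trans to the reacting C1-N7 double bond.

Energies come next, and energies are given in electronic energy at B3LYP-D3(BJ)/def2-TZVP//B3LYP-D3(BJ)/def2-SVP in the gas phase and a barrier is counted from the complex of the two partners, unless something else is named. What does it cost to bend the two partners into their shapes at the saddle point? The electronic distortion energy of partner B at B3LYP-D3(BJ)/def2-SVP in the gas phase, 10.3 kcal/mol, is smaller than that of partner A, 21.3 kcal/mol. Set against that cost stands an electronic interaction energy of -20.2 kcal/mol between the two distorted partners at the transition state at B3LYP-D3(BJ)/def2-SVP in the gas phase.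

How high is the climb, then? Keeping the structures of the saddle point and of the minima on both sides as B3LYP-D3(BJ)/def2-SVP gave them, the barrier in electronic energy above the complex of the two partners in the gas phase is 20.0 kcal/mol at B3LYP-D3(BJ)/def2-SVP, 22.6 kcal/mol at M06-2X/6-311+G(d,p), 19.6 kcal/mol at PBE0-D3(BJ)/def2-TZVP, 23.3 kcal/mol at ωB97X-D/6-311+G(d,p) and 21.4 kcal/mol at B3LYP-D3(BJ)/def2-TZVP. The blind forecast of 21.5 kcal/mol for the barrier in electronic energy above the complex of the two partners at B3LYP-D3(BJ)/def2-TZVP//B3LYP-D3(BJ)/def2-SVP in the gas phase proved 0.1 kcal/mol too high, which counts as a hit. Over the whole step, the calculation has a -37.5 kcal/mol reaction energy at B3LYP-D3(BJ)/def2-TZVP//B3LYP-D3(BJ)/def2-SVP in the gas phase, in electronic energy, between the minima at the two ends of the path.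

Where do the two new bonds stand in space at the saddle point? The optimised structure has C1-C6 at 2.19 Å at the transition state. The forecast of 2.22 Å for C1-C6 proved 0.03 Å too long, which counts as a hit. For the other forming bond, the same structure has N3-C2 at 2.26 Å. The forecast of 2.50 Å for N3-C2 proved 0.24 Å too long. For scale, the ring in the product has C1-C6 at 1.49 Å at the product end of the path and N3-C2 at 1.43 Å.

That leaves the question of how far the electrons have moved, and here the bond orders are of Wiberg's kind, in the IAO basis and the charges are IAO charges, at B3LYP-D3(BJ)/def2-SVP. Between the partners, partner A has given up 0.04 e of charge at the transition state, and partner B has taken up 0.04 e of charge at the transition state. Turning to the forming bonds, the bond order of C1-C6 at the transition state, 0.32, and that of N3-C2, 0.28, are about the same. C1-C6 stands at 32% of its change in bond order at the transition state, and N3-C2 stands at 25% of its change in bond order. On average the two forming bonds stand at 28% of their change in bond order. The saddle point has a synchronicity of 0.88 at the transition state. The blind forecast that the transition state would be early holds: this is an early transition state. This step's reaction energy is better taken from ωB97M-V/def2-TZVP, which on the same geometries gives -45.9 kcal/mol.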